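`[H]/[N:4]=[C:2](N)/[N:3]=[N:9]/C.[OH2:5]`

Notes to self on the addition of water across the amidine-azo chain. The ring in which the bonds change has six atoms: N4, C2, N3, N9, O5, H5. Four of them come from `[H]/[N:4]=[C:2](N)/[N:3]=[N:9]/C`, where N4 is the imine nitrogen, C2 the carbon that also carries the amino group, and N3 and N9 are the two azo nitrogens, N9 bearing the methyl group. The other two, O5 and H5, come from water, `[OH2:5]`. The whole step is `[H]/[N:4]=[C:2](N)/[N:3]=[N:9]/C.[OH2:5]>>C[N:9]([N:3]=[C:2](N)[NH2:4])[OH:5]`.

Reading the drawn structures: N4-H5 forms, N9-O5 forms, O5-H5 breaks. Inside the chain the double bonds shift by one place. N9-N3 drops to a single bond, C2-N3 rises to a double bond, C2-N4 drops to a single bond. The product `C[N:9]([OH:5])[N:3]=[C:2](N)[NH2:4]` thus has a hydroxyl group and the methyl group on N9, and N4 has turned into a second amino group on C2.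

Questions to carry along the path. Where in the stretch of bond changes does the transition state lie? Does the hydrogen pass from O5 to N4 in the same stage in which O5 binds to N9? How far has each of the three bonds come at the top? How high is the top?

Two conventions, so that I can still read this later. For the bond data, by bond order is meant the Wiberg bond order in the IAO basis, by charge the IAO charge. For the energies, what follows is electronic energy at B3LYP-D3(BJ)/def2-SVP in the gas phase wherever nothing else is named, with each barrier counted from the complex of the two partners.

Start at the reactant end and look at where the water stands relative to the two ends of the chain, N4 and N9: at 2% of the stretch of the path in which the bonds change the electronic energy at B3LYP-D3(BJ)/def2-SVP in the gas phase is 5.4 kcal/mol above the complex of the two partners, with N4-H5 at 1.78 Å (bond order 0.13), N9-O5 at 2.39 Å (0.05), O5-H5 at 0.99 Å (0.75).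

Next thing to check is the region of the top, with an eye on the same three distances, and above all on which heavy atom H5 now belongs to: at 50% of that stretch the energy is 26.1 kcal/mol, with N4-H5 at 1.12 Å (bond order 0.63), N9-O5 at 1.97 Å (0.45), O5-H5 at 1.43 Å (0.26).

For the place of the saddle point itself, the transition state lies at 48% of the stretch of the path in which the bonds change. In terms of progress, judged by how far the bond changes have come, the transition state is central.

Now the question of the stages: the path has a single stage.

How do the three bonds compare at the top? For the two new bonds, at the transition state, N4-H5 is further along than N9-O5. For the two bonds that H5 is part of, at the transition state, N4-H5 and O5-H5 are about equally far along. The midpoints of the individual bonds are worth writing down too: N4-H5 is half changed at 43% of the stretch of the path in which the bonds change, O5-H5 is half changed at 44% of that stretch, and N9-O5 is half changed at 52% of that stretch.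

That leaves the height. The path's own top corresponds to a barrier in electronic energy above the complex of the two partners at B3LYP-D3(BJ)/def2-SVP in the gas phase that comes to 26.2 kcal/mol. On the same geometries the second method yields a barrier in electronic energy above the complex of the two partners at ωB97M-V/def2-TZVP//B3LYP-D3(BJ)/def2-SVP in the gas phase that comes to 34.1 kcal/mol.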